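Let us put on the board what the forecaster could see: the two drawn reactants, the drawn product, the list of bonds that change, and the question. It could see no energy, no distance and no bond order from any calculation. The reaction is `[O:7]=[CH2:5].C[Se:9]/[CH:8]=[O+:6]\[O-:2]>>C[Se:9][C@@H:8]1[O:7][CH2:5][O:2][O:6]1`, and partner A is `[CH2:5]=[O:7]`, which bears C5 and O7, and partner B is `C[Se:9]/[CH:8]=[O+:6]\[O-:2]`, which bears O2, O6, C8 and Se9. As drawn, partner B has a formal negative charge on O2 and a formal positive charge on O6. Two new bonds, C8-O7 and O2-C5, close a ring. In the drawn product that ring has five members, three of them oxygen, and the methylseleno group stays on C8.

Now the reasoning from the structures alone. The forecaster reasoned that O2 would be the nucleophilic end of partner B and that C8 would be its electrophilic end. It reasoned that formaldehyde would be polarised the opposite way, so O2 should reach for C5 and O7 should reach for C8. The attack of O2 on C5 was expected to be the strongest interaction, so that contact should be the tighter of the two at the saddle point. The forecaster argued that selenium would stabilise positive character on C8, so C8 should tolerate a long distance to O7. It also thought that this donation would make C8 less electrophilic and that the barrier should therefore stand somewhat above that of an unsubstituted dipole. Still, the forecaster expected the step to release much energy, since two sigma bonds would form and a weak dipole would be consumed. From that it inferred that the transition state should come early, with both forming bonds still long.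

We turn to the calculation, geometry before energy. At the saddle point the reacting atoms form a ring of five atoms, and the path has a single stage. The optimised structure has C8-O7 at 2.14 Å at the transition state. The forecast of 2.45 Å for C8-O7 came out 0.31 Å too long. The other contact appears as O2-C5 at 2.03 Å. On this distance, the forecast of 1.98 Å for O2-C5 came out 0.05 Å too short, which counts as a hit. For scale, the ring once closed shows C8-O7 at 1.40 Å at the product end of the path and O2-C5 at 1.41 Å.

How far have the bonds come? A word on definitions: charges are IAO charges and bond orders are Wiberg bond orders in the IAO basis, at B3LYP-D3(BJ)/def2-SVP. By that measure, C8-O7 stands at 22% of its change in bond order at the transition state, and O2-C5 stands at 32% of its change in bond order. Averaged, the two forming bonds have made 27% of their change in bond order on average. As to the place of the saddle point on the path, the blind forecast that the transition state would be early holds: the saddle point is early.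

We also ask where the electrons go. Between the two molecules, partner B has given up 0.11 e of charge at the transition state. Among the frontier orbitals, the gap from the HOMO of partner B to the LUMO of partner A at B3LYP-D3(BJ)/def2-SVP, 5.0 eV, is smaller than the gap from the HOMO of partner A to the LUMO of partner B at B3LYP-D3(BJ)/def2-SVP, 5.4 eV.

That leaves the energies, and our convention needs saying: energies are given in electronic energy at ωB97M-V/def2-TZVP//B3LYP-D3(BJ)/def2-SVP in the gas phase, unless something else is named, and a barrier is counted from the separated molecules. Ring closure comes with a -48.4 kcal/mol reaction energy in electronic energy between the separate, relaxed molecules of the two sides at ωB97M-V/def2-TZVP//B3LYP-D3(BJ)/def2-SVP in the gas phase. For the height of the saddle point the calculation gives a -2.9 kcal/mol barrier in electronic energy above the separated molecules at ωB97M-V/def2-TZVP//B3LYP-D3(BJ)/def2-SVP in the gas phase. The blind forecast of 6.0 kcal/mol for the barrier in electronic energy above the separated molecules at ωB97M-V/def2-TZVP//B3LYP-D3(BJ)/def2-SVP in the gas phase came out 8.9 kcal/mol too high.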